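A: The drawing: `CCC[C:6]1=[CH:2][O:3][C:1]1(C)C>>CCC[C:6]([CH:2]=[O:3])=[C:1](C)C`. On the left, C1 carries two methyl groups and is bonded to O3. C6 carries the propyl chain, and C2 carries one hydrogen.

B: And the ring?

A: C1, O3, C2 and C6 make a four-membered ring, with a double bond between C2 and C6.

B: What changes across the arrow?

A: O3-C1 breaks, and the ring is open. O3-C2 rises to a double bond, C6-C1 rises to a double bond, and C2-C6 drops to a single bond. The step drawn here, read from left to right, is a four-electron ring opening of a 2H-oxete.

B: Where does the geometry come from?

A: The saddle point and the minima on both sides were optimised at B3LYP-D3(BJ)/def2-SVP in gas phase, and every other level is a single point on those geometries. The level is B3LYP-D3(BJ)/def2-SVP in the gas phase and the energies are given in electronic energy, unless something else is named; a barrier is counted from the reactant at its lowest located minimum.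

B: Then two questions stay open. Which way does each shift go on leaving that level, and how high is the barrier at each level?

A: One level at a time, then. Going from B3LYP-D3(BJ)/def2-SVP to B3LYP/6-31G(d)//B3LYP-D3(BJ)/def2-SVP, in electronic energy in the gas phase, moves the barrier, counted from the reactant at its lowest located minimum, by 0.0 kcal/mol, which counts as about the same.

B: And the two levels that share a functional?

A: Going from B3LYP-D3(BJ)/def2-SVP to M06-2X/6-311+G(d,p)//B3LYP-D3(BJ)/def2-SVP, in electronic energy in the gas phase, raises the barrier, counted from the reactant at its lowest located minimum, by 6.0 kcal/mol, and going from B3LYP-D3(BJ)/def2-SVP to M06-2X/def2-TZVP//B3LYP-D3(BJ)/def2-SVP, in electronic energy in the gas phase, raises the barrier, counted from the reactant at its lowest located minimum, by 6.4 kcal/mol.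

B: The remaining level?

A: Going from B3LYP-D3(BJ)/def2-SVP to ωB97X-D/6-311+G(d,p)//B3LYP-D3(BJ)/def2-SVP, in electronic energy in the gas phase, raises the barrier, counted from the reactant at its lowest located minimum, by 3.3 kcal/mol.

B: Now the barriers themselves, in the same order.

A: Starting from the geometry's own level, with the saddle point and the minima on both sides kept as optimised at B3LYP-D3(BJ)/def2-SVP, the barrier in electronic energy above the reactant at its lowest located minimum in the gas phase comes to 25.9 kcal/mol at B3LYP-D3(BJ)/def2-SVP, 25.9 kcal/mol at B3LYP/6-31G(d), 31.9 kcal/mol at M06-2X/6-311+G(d,p), 32.3 kcal/mol at M06-2X/def2-TZVP and 29.2 kcal/mol at ωB97X-D/6-311+G(d,p).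

B: What lies between the reactant `CCCC1=COC1(C)C` and the product `CCCC(C=O)=C(C)C`?

A: The step carries a -22.7 kcal/mol reaction energy at B3LYP-D3(BJ)/def2-SVP in the gas phase, in electronic energy, between the reactant and the product, each at its lowest located minimum. Then comes a -22.5 kcal/mol reaction energy at B3LYP/6-31G(d)//B3LYP-D3(BJ)/def2-SVP in the gas phase, in electronic energy, between the reactant and the product, each at its lowest located minimum. Next stand a -19.2 kcal/mol reaction energy at M06-2X/6-311+G(d,p)//B3LYP-D3(BJ)/def2-SVP in the gas phase, in electronic energy, between the reactant and the product, each at its lowest located minimum and a -18.8 kcal/mol reaction energy at M06-2X/def2-TZVP//B3LYP-D3(BJ)/def2-SVP in the gas phase, in electronic energy, between the reactant and the product, each at its lowest located minimum. The remaining entry is a -19.5 kcal/mol reaction energy at ωB97X-D/6-311+G(d,p)//B3LYP-D3(BJ)/def2-SVP in the gas phase, in electronic energy, between the reactant and the product, each at its lowest located minimum.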